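`C=[C:8](C)[NH2:1].C[C:4](O)=[C:3](C)C`

The bonds of this step change in a ring of four atoms at the saddle point: N1, C3, C4 and C8, in that order round the ring. The reaction as drawn is `C=[C:8](C)[NH2:1].C[C:4](O)=[C:3](C)C>>C=[C:8](C)[C:4](C)(O)[C:3](C)(C)[NH2:1]`. A carbon-carbon bond forms, a carbon-nitrogen bond forms, a carbon-nitrogen bond breaks and a carbon-carbon double bond becomes a single bond: this step and the other members of its class, steps that start from two molecules, taken from a public data set and computed anew, share this pattern of bonds. In the steps of one class the same bonds change and the same ones share an atom; the members have at most 10 non-hydrogen atoms.

What are the two molecules? The one drawn as `C=[C:8](C)[NH2:1]` is a three-carbon alkene with an amino group: C8 carries the nitrogen N1 with its two hydrogens, a methyl group and a double bond to a methylene end. The other, `C[C:3](C)=[C:4](C)O`, is an enol, whose double bond joins C4 to C3. C4 carries a hydroxyl group and a methyl group, and C3 carries two methyl groups. C3, C4 and C8 each bear no hydrogen. Each molecule brings two atoms to the ring at the saddle point: N1 and C8 from the one, C3 and C4 from the other.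

Which bonds change, and between which atoms? C4-C8 forms, linking the enol carbon that carries the hydroxyl group to the alkene carbon that carries the amino group. C3-N1 forms between the enol carbon with the two methyl groups and the nitrogen. C8-N1 breaks. C4-C3, the double bond of the enol, drops to a single bond.

What is new in the product `C=[C:8](C)[C:4](C)(O)[C:3](C)(C)[NH2:1]`? C8 now bears C4 where N1 stood, C3 bears the amino group, and C4, with its hydroxyl and methyl groups, has four single bonds, those to C3 and C8 among them.

Measured from the separated molecules, the two barriers share one level, B3LYP-D3(BJ)/def2-SVP, which also gave geometries and harmonic frequencies; each gas counts as ideal, 1 atm, 298.15 K; in this class two molecules meet at the saddle point. Zero-point energy, thermal enthalpy and entropy all change on the way up; the first two changes, and minus the temperature times the third, make the electronic barrier a free energy of activation. This step's barrier goes from 53.4 kcal/mol in electronic energy to 68.9 kcal/mol in free energy: by +15.5 kcal/mol. Two molecules become one unit at the saddle point, so free motion turns into vibration: the entropy term alone comes to +16.4 kcal/mol. Counted over 210 of the class's steps, the correction has a median of +14.1 kcal/mol; the middle four fifths reach from +12.6 kcal/mol to +15.5 kcal/mol; the step told here lies at the upper end of that range. With 14.1 kcal/mol added, the electronic barrier met the barrier in free energy within 1.5 kcal/mol in at least four of five counted steps; the same serves for a further step of the class. On this step the rule predicts 67.5 kcal/mol, the calculation finds 68.9 kcal/mol, 1.4 kcal/mol away, inside the margin.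

How often such an estimate holds was counted on some computed cases of the class; for further cases it may hold less often.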